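`O=C(C(F)(F)F)[C:6]1=[CH:3][C@@H:4]2O[C@H:1]1[CH:7]=[CH:2]2`

The bonds to name are C4-C3 and C1-C6, and both have to break in the reaction as drawn: `O=C(C(F)(F)F)[C:6]1=[CH:3][C@@H:4]2O[C@H:1]1[CH:7]=[CH:2]2>>O=C(C(F)(F)F)[C:6]#[CH:3].o1[cH:4][cH:2][cH:7][cH:1]1`. The step drawn here, read from left to right, is a retro-Diels-Alder loss of an alkyne from a 7-oxanorbornadiene to a furan. On the left stands one bicyclic molecule: a six-membered carbon ring running C1, C6, C3, C4, C2, C7, with an oxygen atom bridging C1 and C4. That ring carries two double bonds, C6-C3 and C2-C7. C6 bears a trifluoroacetyl group, a ketone carbonyl joined to a trifluoromethyl group. C3 bears one hydrogen, and so do the bridgehead carbons C1 and C4, as well as C2 and C7. On the right stand two separate molecules. One is a terminal alkyne, with C6 and C3 as its two alkyne carbons and the trifluoroacetyl group on C6. The other is furan, a five-membered ring of the oxygen atom and the four carbons C1, C7, C2 and C4. Every atom pair that changes on the product side was already bonded on the left. C6-C3 rises to a triple bond, C4-C2 and C7-C1 each rise to a double bond, and C2-C7 drops to a single bond. Reaction energies are differences between the separate, relaxed molecules of the two sides; the geometries come from B3LYP-D3(BJ)/def2-SVP and stay the same at both levels; all energies are electronic energies in the gas phase. The reaction energy of this step is 18.3 kcal/mol at M06-2X/def2-TZVP, 22.3 kcal/mol at ωB97M-V/def2-TZVP: a shift of +4.0 kcal/mol. Over 242 counted steps of this class, the same change of level shifts the reaction energy by +4.5 kcal/mol in the median, by +3.7 kcal/mol to +5.5 kcal/mol in eight of ten; this step, one of those counted, lies inside that span. As to a further step of the class, the estimate of the reaction energy at ωB97M-V/def2-TZVP is the value at M06-2X/def2-TZVP plus 4.5 kcal/mol, allowing 1.0 kcal/mol, as far as that span reaches from the median; what the margin covers is the shift's spread among the counted steps, not the error of either level. This step by the rule: 18.3 kcal/mol plus 4.5 kcal/mol comes to 22.8 kcal/mol; the value computed at ωB97M-V/def2-TZVP is 22.3 kcal/mol, 0.5 kcal/mol away, inside the margin.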